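The reactant `CO[C@@H:9]1[C:3](=O)[CH:6]=[C:8]1C(F)F` carries a methoxy group on C9, and that carbon also bears a hydrogen. The neighbouring ring carbon C8 carries a difluoromethyl group. C3, the other ring neighbour of C9, is a carbonyl carbon, and C6, which links C3 to C8, bears a hydrogen. The reactant holds a four-membered ring. Its double bond joins C6 and C8. The change as drawn is `CO[C@@H:9]1[C:3](=O)[CH:6]=[C:8]1C(F)F>>CO/[CH:9]=[C:8](\C(F)F)[CH:6]=[C:3]=O`.

Reading the two sides against each other, C3-C9 breaks, so the ring is lost. C3-C6 rises to a double bond, C8-C9 rises to a double bond, and C6-C8 drops to a single bond. No pair of atoms that was apart on the left is joined on the right. The methoxy group stays on C9, the difluoromethyl group stays on C8, and the carbonyl oxygen stays on C3. The open chain on the right of the arrow runs from C9 through C8 and C6 to C3, and C3 now sits between two double bonds, one to C6 and one to its oxygen. As drawn, from left to right, this step is an electrocyclic ring opening of a cyclobutenone to a vinylketene.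

What shape does the path have, where does the transition state lie, and how high does the barrier stand? The forecaster reasoned that the ring atoms would reorganise in one concerted change, since a single bond would break and none would form. It reasoned that the path should run through one transition state in one smooth stage. The forecaster argued that the methoxy group on C9 could feed lone-pair density into the developing pi system and so lower the barrier. The forecaster assumed that the opening would run downhill overall, yet that it would still demand a real bond cleavage and a rotation of the terminal groups. It concluded that the transition state should lie roughly midway, with the breaking bond stretched and the new pi bonds partly formed. The forecaster inferred a figure for the barrier from the same considerations.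

The reading below keeps to this one path and goes from the reactant end toward the product end. Barriers are counted from the minimum at the reactant end of the path; unless something else is named they are given in electronic energy, in the gas phase, at B3LYP-D3(BJ)/def2-SVP. Throughout, by bond order is meant the Wiberg bond order in the IAO basis, by charge the IAO charge. What there is to look at in the molecule is the distance between C3 and C9, the pair of atoms whose bond breaks. 51% into the stretch of the path in which the bonds change, the electronic energy at B3LYP-D3(BJ)/def2-SVP in the gas phase stands at 19.0 kcal/mol above the minimum at the reactant end of the path; C3-C9 is 1.98 Å long (bond order 0.54).

Where on the path does the transition state stand? The transition state comes at 58% of the stretch of the path in which the bonds change. For the bond that breaks, C3-C9 reaches half of its change at 56% of that stretch. The blind forecast that the transition state would be central holds: judged by how far the bond changes have come, the transition state is central. The forecast that the path would run in one stage holds: along the path the bonds change in one stage.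

How high is that transition state? The calculation gives a barrier in electronic energy above the minimum at the reactant end of the path at B3LYP-D3(BJ)/def2-SVP in the gas phase that comes to 20.0 kcal/mol. Beside it stands a barrier in electronic energy above the minimum at the reactant end of the path at ωB97M-V/def2-TZVP//B3LYP-D3(BJ)/def2-SVP in the gas phase that comes to 23.8 kcal/mol. On the height of the barrier, the blind forecast of 26.0 kcal/mol for the barrier in electronic energy above the minimum at the reactant end of the path at B3LYP-D3(BJ)/def2-SVP in the gas phase was 6.0 kcal/mol too high.

The next place to look is the close of the stretch, with the same pair of atoms in view. 99% into the stretch of the path in which the bonds change, the electronic energy at B3LYP-D3(BJ)/def2-SVP in the gas phase stands at 4.7 kcal/mol above the minimum at the reactant end of the path; C3-C9 is 2.47 Å long (bond order 0.09). The point at 99% of that stretch is not the path's end: its energy stands 14.7 kcal/mol above the minimum at the product end of the path. The calculation finds a reaction energy in electronic energy between the minima at the two ends of the path at B3LYP-D3(BJ)/def2-SVP in the gas phase that comes to -10.0 kcal/mol.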